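`CC[C:7]1=[CH:3][C:6](=O)[C@@H:8]1F>>CC/[C:7]([CH:3]=[C:6]=O)=[CH:8]/F`

`O=[C:6]1[CH:3]=[C:7](c2ccncc2)[C@@H:8]1F>>O=[C:6]=[CH:3]/[C:7](c1ccncc1)=[CH:8]\F`

Each of the two reactions drawn here, read from left to right, is an electrocyclic ring opening of a cyclobutenone to a vinylketene.

The ethyl member and the 4-pyridyl member start from the same core: a four-membered ring of C6, C3, C7 and C8. C6 is the ketone carbon and carries the oxygen, C3 carries one hydrogen and is double-bonded to C7, and C8 carries a hydrogen and a fluorine and closes the ring back to C6. In both, the ring opens at one place: C6-C8 breaks, and no bond forms between atoms that were apart. C6-C3 rises to a double bond, C7-C8 rises to a double bond, and C3-C7 drops to a single bond. The one change between the two is the group on C7. The ethyl member has a two-carbon chain there; the 4-pyridyl member has a six-membered ring with one nitrogen, tied to C7 through the carbon opposite that nitrogen. C7 is no end of the breaking bond: it stands next to C8. The products are open chains. C6 is now the ketene carbon, double-bonded to both the oxygen and C3, and C8 is a fluorinated alkene end, double-bonded to C7, which keeps its ethyl or 4-pyridyl group.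

For either member a barrier is the height above the reactant at its lowest located minimum; both levels are asked on one set of geometries, optimised at B3LYP-D3(BJ)/def2-SVP; gaps of 1.0 kcal/mol or less are left uncalled; the numbers compared are electronic energies in the gas phase.

At B3LYP/def2-SVP one finds a barrier of 35.6 kcal/mol for the ethyl member and of 34.3 kcal/mol for the 4-pyridyl member: the two lie 1.3 kcal/mol apart, and the 4-pyridyl member has the lower barrier.

The barriers at B3LYP-D3(BJ)/def2-SVP are 35.0 kcal/mol for the ethyl member and 33.8 kcal/mol for the 4-pyridyl member; between the two lies a gap of 1.2 kcal/mol, the 4-pyridyl member being the lower.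

With the change of level the ethyl member's barrier moves by -0.6 kcal/mol and the 4-pyridyl member's by -0.5 kcal/mol; with its sign, as the 4-pyridyl member's barrier less the ethyl member's, the gap reads -1.3 kcal/mol and then -1.2 kcal/mol: a move of 0.1 kcal/mol.

For the 350 pairs counted in this class, which 307 reactions make up, the sizes of the moves have these medians: 0.6 kcal/mol for a barrier, 0.3 kcal/mol for a gap; for eight of ten gaps the move is 0.7 kcal/mol or less; among the 221 pairs with a called gap at B3LYP/def2-SVP the order is the same at B3LYP-D3(BJ)/def2-SVP for 211, the other way round for none and too close to call for 10; this pair is among those counted.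

Turning to a further pair of the class, the estimate of the gap at B3LYP-D3(BJ)/def2-SVP is the gap at B3LYP/def2-SVP, to within 0.7 kcal/mol in eight cases of ten; a single barrier is another matter: its median move, 0.6 kcal/mol, is at least twice the gap's, 0.3 kcal/mol; the 0.7 kcal/mol comes from the spread of the gaps' moves and holds nothing of the error of either level.

Here the gap moves by 0.1 kcal/mol and so lies within the 0.7 kcal/mol that eight of ten keep; the 4-pyridyl member has the lower barrier at B3LYP/def2-SVP and at B3LYP-D3(BJ)/def2-SVP alike: the order holds.

How often such an estimate holds was counted on some computed cases of the class; for further cases it may hold less often.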